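Notes to self on this rearrangement, starting from the drawing. The reactant is `C=[C:1](C/[CH:9]=[CH:8]\N)[C:3](C)=O`. C1 is an alkene carbon that carries a terminal methylene, the acetyl carbon C3, and a methylene link to C9. C3 is the carbonyl carbon, with a methyl group on its other side. C9 and C8 are the two ends of the second double bond, and C8 bears the amino group.

The product is `C=[C:1]1C[CH:9]1[CH:8](N)[C:3](C)=O`. Reading one drawing against the other: C3-C1 breaks, C3-C8 forms, C1-C9 forms, and C8-C9 drops to a single bond. So the acetyl group leaves C1 and ends up on C8, next to the amino group. C1, the methylene link and C9 are now joined in a three-membered ring, and the methylene on C1 stays in place as a double bond outside that ring.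

At the saddle point the reacting atoms C1, C3, C8 and C9 form a ring of four atoms. The saddle point and the minima on both sides of it were optimised at B3LYP-D3(BJ)/def2-SVP; every other level is a single point on those geometries.

What I want to keep for later: how high is the barrier for this step, and how does the number differ when the level is changed on the same set of geometries? What does leaving out the dispersion correction do, and what does the other functional with its own basis set do?

Convention before any number: energies are given in electronic energy at B3LYP-D3(BJ)/def2-SVP in the gas phase, unless something else is named, and a barrier is counted from the minimum at the reactant end of the path.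

Shifts come before the barriers. Keeping the basis set, going from B3LYP-D3(BJ)/def2-SVP to B3LYP/def2-SVP//B3LYP-D3(BJ)/def2-SVP, in electronic energy in the gas phase, moves the barrier, counted from the minimum at the reactant end of the path, by 0.9 kcal/mol, which counts as about the same. For the remaining level, going from B3LYP-D3(BJ)/def2-SVP to ωB97M-V/def2-TZVP//B3LYP-D3(BJ)/def2-SVP, in electronic energy in the gas phase, lowers the barrier, counted from the minimum at the reactant end of the path, by 1.6 kcal/mol.

Now the barriers, same order of levels. The geometry's own level yields an 85.5 kcal/mol barrier in electronic energy above the minimum at the reactant end of the path at B3LYP-D3(BJ)/def2-SVP in the gas phase. The single points then give an 86.4 kcal/mol barrier in electronic energy above the minimum at the reactant end of the path at B3LYP/def2-SVP//B3LYP-D3(BJ)/def2-SVP in the gas phase. The remaining calculation has an 83.9 kcal/mol barrier in electronic energy above the minimum at the reactant end of the path at ωB97M-V/def2-TZVP//B3LYP-D3(BJ)/def2-SVP in the gas phase.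

Reaction energies, kept apart from the barriers. Where does the product minimum lie against the reactant minimum? From the optimised minima comes a 27.1 kcal/mol reaction energy in electronic energy between the minima at the two ends of the path at B3LYP-D3(BJ)/def2-SVP in the gas phase. Next in the order stands a 27.2 kcal/mol reaction energy in electronic energy between the minima at the two ends of the path at B3LYP/def2-SVP//B3LYP-D3(BJ)/def2-SVP in the gas phase. The entry that closes these notes is a 23.0 kcal/mol reaction energy in electronic energy between the minima at the two ends of the path at ωB97M-V/def2-TZVP//B3LYP-D3(BJ)/def2-SVP in the gas phase.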